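`[CuH:1]<-1<-2(<-[P](C(C)C)(CC[P]2(C(C)C)C(C)C)C(C)C)<-[CH:2](=[CH2:4]1)Cn1c2ncnc(SCC3CC3)c2cn1`

On both sides of the step, Cu1 keeps the chelate ring formed with its pair of phosphorus atoms, and C4 stays bonded to C2. The side chain on C2 also survives intact: a methylene joins C2 to a ring nitrogen of a fused pair of aromatic rings, and those rings carry a cyclopropylmethyl thioether. Against that unchanged background, the step to examine is `[CuH:1]<-1<-2(<-[P](C(C)C)(CC[P]2(C(C)C)C(C)C)C(C)C)<-[CH:2](=[CH2:4]1)Cn1c2ncnc(SCC3CC3)c2cn1>>[Cu:1]<-1([CH2:4][CH2:2]Cn2c3c(c(ncn3)SCC3CC3)cn2)<-[P](CC[P]1(C(C)C)C(C)C)(C(C)C)C(C)C`. The step is an insertion of an alkene into a copper-hydrogen bond that leaves copper on the end carbon. To read the starting structure, begin with its notation. An arrow in the drawing marks a ligand atom that lends electrons to the metal, and neighbouring carbons with arrows are held side-on as one unit. Read in that way, the ligands of Cu1 at the start include bis(diisopropylphosphino)ethane, alongside H1 and the alkene unit made up of C2 and C4. C4 is the terminal methylene of this unit, while C2 carries one hydrogen and the side chain. As the drawing has it, C2-H1 forms while Cu1-H1 and Cu1-C2 break. C2 ends as a saturated carbon carrying the former H1, its original hydrogen, C4 and the side-chain methylene. In the product form, Cu1 holds C4 by a single bond and retains both phosphorus atoms. Both geometries and energies were produced by OrbMol v2, which is a neural network potential; it was trained to reproduce ωB97M-V/def2-TZVPD, and a small network, taught at that level on copper hydride insertions that leave copper on the inner carbon and on like steps at other metals, but on none that leave copper on the end carbon, corrected both geometries and energies. Three questions stay open in the drawing. Which carbon takes Cu1, and what settled that choice? The drawing fixed the direction of addition, the calculation did not find it, and the direction with Cu1 on C2 is not part of this account. Did any other part of the molecule enter the study? No other reactive group of the molecule was examined. Which spin state applies along the step? All three points were treated as singlets. The shape comes next. Where is H1 in the transition structure? C2-H1 is 1.64 Å at the transition state. In the reactant form Cu1-H1 is 1.59 Å, at the saddle point 1.62 Å. What happens to the hold on the alkene unit? Cu1-C2 is 2.12 Å in the reactant form and 2.09 Å in the transition state. C2-C4 passes from 1.36 Å in the reactant form to 1.42 Å in the transition state. What of the product form? No bond lengths are quoted for the end, as too few were checked. The energies complete the walk. Gas-phase electronic energy is meant, counted from the starting form. The step has a 9.4 kcal/mol barrier. One initial conformer underlies the barrier. Counted from the start, the final form is 16.6 kcal/mol lower. The product form faces a return barrier of 26.0 kcal/mol. One last point concerns the energy terms. The electronic energies include no zero-point energy, while a hydrogen moves in this step.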